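The question is which bonds change when this ring compound with two aryl groups splits into two molecules, and how high the barrier of that step stands. In `O=[C:2]1[CH2:4][C@@:1](c2ccccc2)(c2ccc(Cl)cc2)[O:8]1>>O=[C:2]=[O:8].Clc1ccc([C:1](c2ccccc2)=[CH2:4])cc1`, C1 carries a phenyl ring and a para-chlorophenyl ring and is bonded to the ring oxygen O8 and to the methylene carbon C4, while next to C4 stands the carbonyl carbon C2, which closes the ring through O8. The step drawn here, read from left to right, is a loss of carbon dioxide from a beta-lactone ([2+2] cycloreversion to an alkene).

The reactant is one neutral molecule with a single four-membered ring, whose members are three carbons and one oxygen, and both aryl groups are substituents on one ring carbon. C1 is a stereocentre as drawn: its four partners are O8, C4, the phenyl ring and the para-chlorophenyl ring. C4 bears two hydrogens and no other substituent. C2 is bonded to O8, to C4 and to the carbonyl oxygen, and O8 is the ester oxygen between C2 and C1.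

Two bonds of the ring break: C4-C2 and C1-O8. The other two ring bonds remain, and each gains an order: C4-C1 rises to a double bond, and O8-C2 rises to a double bond. No bond forms between atoms that are unbonded in the reactant. The aryl groups stay on C1, the chlorine stays on its ring, and the hydrogens stay on C4.

What is new is the pair `O=[C:2]=[O:8]` and `[CH2:4]=[C:1](c1ccccc1)c1ccc(Cl)cc1`: C2 now bears two double bonds to oxygen, C1 is the end of an alkene that carries both aryl groups, C4 is its methylene end, and the stereocentre at C1 is gone.

Counted from the reactant at its lowest located minimum; in this class one molecule passes through the saddle point; all at B3LYP-D3(BJ)/def2-SVP, geometries and harmonic frequencies too, as an ideal gas at 298.15 K and 1 atm. From electronic to Gibbs free energy a barrier adds three changes: zero-point energy, thermal enthalpy, and entropy times minus the temperature. A correction of -2.0 kcal/mol leads from 27.0 kcal/mol in electronic energy to 25.0 kcal/mol in free energy. By itself the entropy term is -0.3 kcal/mol: on one molecule's way to the saddle point, translation and nearly all rotation stay as they were. Four in five of 170 counted reactions of the class show a correction from -3.4 kcal/mol to -2.3 kcal/mol, median -2.9 kcal/mol; here it lies over that range. For a further reaction of the class: its electronic barrier less 2.9 kcal/mol, margin 0.6 kcal/mol: enough in at least four of five counted reactions. What the median correction gives here, 24.1 kcal/mol, misses the computed 25.0 kcal/mol by 0.9 kcal/mol: outside the margin. On the same geometries the more reliable ωB97M-V/def2-TZVP gives this step an electronic barrier of 34.6 kcal/mol.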